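In the labelled reaction `COC(=O)[C:9]1=[CH:6][C@H:1]2C[C@H](c3ccsc3)[C@@H:3]1[O:7][C:8]2=O>>COC(=O)[C:9]1=[CH:3][C@@H](c2ccsc2)C[CH:1]=[CH:6]1.O=[C:8]=[O:7]`, a methyl ester group sits on C9, the alkene carbon bonded to C3, and a thienyl group sits on the saturated ring carbon next to C3. The step drawn here, read from left to right, is a retro-Diels-Alder loss of carbon dioxide from the bicyclic adduct of a 2-pyrone and an alkene. The reactant has two bridgehead carbons, C1 and C3, each bearing one hydrogen and joined by three bridges of two atoms each. One bridge is the alkene, with C6 on C1 and C9 on C3. The second is the lactone unit, with the carbonyl carbon C8 on C1 and the ring oxygen O7 on C3. The third is the thienyl-bearing carbon, on C3, and a methylene carbon, on C1. Two bonds break, C1-C8 and C3-O7, and both belong to the lactone bridge. Its atoms C8 and O7, with the carbonyl oxygen on C8, leave as carbon dioxide, in which O7-C8 rises to a double bond. In the ring left behind, C1-C6 rises to a double bond, C9-C3 rises to a double bond, and C6-C9 drops to a single bond. The product `COC(=O)[C:9]1=[CH:3][C@@H](c2ccsc2)C[CH:1]=[CH:6]1` is a six-membered carbocycle and a cyclohexadiene: C1 and C3 are the ends of its diene, and C9, with its ester group, is an inner diene carbon. Barriers are told in electronic energy, at B3LYP-D3(BJ)/def2-SVP; every structure stays as optimised in the gas phase; a solvent model changes the energy alone; barriers are heights above the reactant at its lowest located minimum. For this step the calculation gives a barrier of 32.8 kcal/mol in the gas phase and of 32.6 kcal/mol in a conductor-like polarizable continuum model of toluene; that makes a shift of -0.2 kcal/mol. Among the steps counted for the class, 400 in all, the median shift of the barrier is -0.9 kcal/mol; eight of ten lie between -1.2 kcal/mol and -0.3 kcal/mol; this step, itself counted, lies above that span. Should a further step of the class come up, its barrier in the gas phase less 0.9 kcal/mol stands for the one in the conductor-like model of toluene, the margin being 0.6 kcal/mol, the farthest that the span runs from its median; the margin is as wide as the shift scatters in the class and says nothing of a model's accuracy; the margin of this class is larger than half of its median shift (0.6 kcal/mol against 0.9 kcal/mol): in eight of ten counted steps the barrier shifts the same way, by -1.2 kcal/mol at one end and -0.3 kcal/mol at the other. Taking this step as the case, 32.8 kcal/mol less 0.9 kcal/mol is 31.9 kcal/mol, and the calculation in the conductor-like model of toluene has 32.6 kcal/mol; the two lie 0.7 kcal/mol apart, outside the margin; with nothing taken off the gap would be 0.2 kcal/mol: on this step the rule does worse than leaving the barrier as it is. B3LYP-D3(BJ)/def2-SVP puts this step's gas-phase barrier too low: on the same geometries ωB97M-V/def2-TZVP gives 39.9 kcal/mol.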